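`CCC[C@H:8]([CH3:4])[O:5][CH:6]=[O:1]>>CCC[CH:8]=[CH2:4].[O:5]=[CH:6][OH:1]`

`COC(=O)[C@@H:8]([CH3:4])[O:5][CH:6]=[O:1]>>COC(=O)[CH:8]=[CH2:4].[O:5]=[CH:6][OH:1]`

The pair shown is made of two reactions of a single class: each time, from left to right as drawn, an ester pyrolysis (syn elimination of an acid from a carboxylic or carbonic ester).

The 2-pentyl member and the 1-(methoxycarbonyl)ethyl member share the same reacting atoms: C8 carries O5 and the methyl carbon C4, which bears H4, while O5 is joined to C6, and C6 is doubly bonded to O1. The left-hand side of each reaction holds one molecule, the ester; the right-hand side holds two, an alkene and formic acid. In both reactions H4-O1 is the new bond, and H4-C4 and C8-O5 are gone. C4-C8 and O5-C6 each rise to a double bond, and C6-O1 drops to a single bond. The one changed group sits on C8, an atom whose bonds change, on both sides of the reaction: a propyl chain in the 2-pentyl member, and in the 1-(methoxycarbonyl)ethyl member a methoxycarbonyl group, attached through its carbonyl carbon.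

The four numbers rest on the structures optimised at B3LYP-D3(BJ)/def2-SVP; either member's reaction energy is a difference between the separate, relaxed molecules of the two sides: right-hand side less left-hand side; which member has the lower, that is the more negative, reaction energy is said only for differences above 1.0 kcal/mol; only the level changes; the reaction energies stay electronic and in the gas phase.

For the reaction energy at B3LYP-D3(BJ)/def2-SVP the calculation returns 24.0 kcal/mol for the 2-pentyl member and 19.3 kcal/mol for the 1-(methoxycarbonyl)ethyl member, so that the 1-(methoxycarbonyl)ethyl member lies 4.7 kcal/mol lower.

At ωB97M-V/def2-TZVP, 20.9 kcal/mol is computed as the reaction energy of the 2-pentyl member, 17.6 kcal/mol as that of the 1-(methoxycarbonyl)ethyl member; the difference comes to 3.3 kcal/mol, and the lower value belongs to the 1-(methoxycarbonyl)ethyl member.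

The difference, the 1-(methoxycarbonyl)ethyl member's reaction energy less the 2-pentyl member's, is what a formal exchange would cost or give: the 1-(methoxycarbonyl)ethyl member's reaction forwards together with the 2-pentyl member's backwards.

On going from B3LYP-D3(BJ)/def2-SVP to ωB97M-V/def2-TZVP the reaction energy of the 2-pentyl member shifts by -3.1 kcal/mol, the one of the 1-(methoxycarbonyl)ethyl member by -1.7 kcal/mol; with its sign, the difference is -4.7 kcal/mol before and -3.3 kcal/mol after the change, 1.4 kcal/mol apart.

For 202 counted pairs from 216 reactions of the class, this change of level shifts a reaction energy by 1.5 kcal/mol and the difference within a pair by 0.7 kcal/mol, median sizes; in eight pairs out of ten the difference changes by at most 1.9 kcal/mol; of 128 pairs with a lower member at B3LYP-D3(BJ)/def2-SVP, that member is still the lower at ωB97M-V/def2-TZVP in 105, the other one in none, and the call is too close in 23; this pair was itself counted for the class.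

For a pair of the class that was not counted, carry the difference at B3LYP-D3(BJ)/def2-SVP over unchanged; eight times out of ten the difference at ωB97M-V/def2-TZVP lies within 1.9 kcal/mol of that; the lower member stays the lower in 105 of 128 pairs that can be ranked; for a single reaction energy the median shift is 1.5 kcal/mol: at least twice a difference's 0.7 kcal/mol; whether either level is right in itself, these counts do not say.

Carried over unchanged, this pair's difference would be off by 1.4 kcal/mol, within the 1.9 kcal/mol allowed; and the 1-(methoxycarbonyl)ethyl member keeps the lower reaction energy from B3LYP-D3(BJ)/def2-SVP to ωB97M-V/def2-TZVP.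

How often such an estimate holds was counted on some computed cases of the class; for further cases it may hold less often.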